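What sits on and next to the reacting atoms of `COC(=O)[c:9]1nc[cH:7][n:4][n:3]1.CC(=O)[C:1]#[CH:6]>>COC(=O)[c:9]1nc[cH:7][cH:6][c:1]1C(C)=O.[N:4]#[N:3]`? On the left, `COC(=O)[c:9]1nc[cH:7][n:4][n:3]1` is a six-membered ring of three nitrogens and three carbons, the triazine of this step. C9 carries a methyl ester group and stands between N3 and the ring's third nitrogen, which bears no label. C7 carries a hydrogen and is bonded to N4 and to an unlabelled ring carbon that also bears a hydrogen. The partner `[CH:6]#[C:1]C(C)=O` is an alkyne: C1 carries an acetyl group, and C6, the other end of the triple bond, carries a hydrogen.

The step drawn here, read from left to right, is a Diels-Alder reaction of a triazine or pyridazine with an alkyne in which dinitrogen leaves in the same kinetic step. From the saddle point the path followed at this level leads down to the aromatic ring and dinitrogen and passes the bicyclic adduct's geometry without stopping at a minimum.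

Which bonds are new on the product side? C9-C1 forms, and C7-C6 forms. Both alkyne carbons are now bonded to former triazine carbons.

Which bonds are gone? C9-N3 breaks, and N4-C7 breaks. N3 and N4 have no carbon left as a partner. They leave as `N#N`, dinitrogen, with a triple bond between them.

What is the other product? The molecule `COC(=O)[c:9]1nc[cH:7][cH:6][c:1]1C(C)=O` is a six-membered ring with a single nitrogen, the unlabelled nitrogen of the triazine. From C9 its ring runs to C1, C6, C7, the unlabelled carbon and that nitrogen. The ester group on C9 and the acetyl group on C1 stand on neighbouring ring atoms, and C6 and C7 each bear a hydrogen. C1-C6, the triple bond of the alkyne, is now a bond of this ring.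

Each reaction energy is taken between the separate, relaxed molecules of the two sides; electronic energies in the gas phase are used throughout; both levels are run on one set of geometries, from B3LYP-D3(BJ)/def2-SVP.

The reaction energy of this step is -99.4 kcal/mol at B3LYP/def2-SVP, -103.9 kcal/mol at B3LYP-D3(BJ)/def2-SVP: a shift of -4.5 kcal/mol.

For this class (156 counted steps), the same change of level shifts the reaction energy by -3.9 kcal/mol in the median, by -5.6 kcal/mol to -2.8 kcal/mol in eight of ten; among those counted, this step lies inside that span.

With a further step of this class in hand, take 3.9 kcal/mol off its reaction energy at B3LYP/def2-SVP to estimate the one at B3LYP-D3(BJ)/def2-SVP, usually to within 1.7 kcal/mol, as far as that span reaches from the median; the margin is on the shift between the two levels alone, not on how accurate either level is.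

This step by the rule: -99.4 kcal/mol less 3.9 kcal/mol comes to -103.3 kcal/mol, against -103.9 kcal/mol at B3LYP-D3(BJ)/def2-SVP, 0.6 kcal/mol away, inside the margin.

How often such an estimate holds was counted on some computed cases of the class; for further cases it may hold less often.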